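Notes to self on one step, starting from the drawing: `[H]/[N:7]=[C:1](\N)[CH2:9][CH2:3][CH2:4]C>>N[C:1]([NH2:7])=[CH2:9].C[CH:4]=[CH2:3]`. On C1 sit an amino group, the imine nitrogen N7 with its own hydrogen, and the chain, which starts at C9. C9 and C3 are plain methylene carbons with two hydrogens each and no other group. C4 is a third methylene carbon, holding H4 and one further hydrogen, and it carries the terminal methyl group. The reactant is therefore an amidine with an unbranched four-carbon chain on C1, and every atom is formally neutral as drawn.

By its class are meant the steps of two public data sets, computed anew, that share its pattern of bonds formed, broken and changed in order between the same elements.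

Now the step itself, as the drawing has it. One molecule goes in and two come out, with six bonds changing among the named atoms. H4 is the atom in transit between carbon and nitrogen: C4-H4 breaks and N7-H4 forms. C3-C9 breaks as well, and it is the one carbon-carbon bond of the chain that is lost. C4-C3 rises to a double bond. C1-C9 rises to a double bond. C1-N7 drops to a single bond. At the saddle point the reacting atoms N7, C1, C9, C3, C4 and H4 form a ring of six atoms. The amino group on C1 and the methyl group on C4 stand outside that list of changing bonds and stay where they are. What is new on the product side is two separate alkenes: the fragment `[CH2:9]=[C:1](N)[NH2:7]`, a diaminoethene with both amino groups on C1 and a methylene end at C9, and the fragment `[CH2:3]=[CH:4]C`, propene, with the methyl group on C4 and a methylene end at C3.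

Both barriers are electronic energies in the gas phase, counted from the minimum at the reactant end of the path, on geometries from B3LYP-D3(BJ)/def2-SVP. 55.7 kcal/mol at B3LYP/def2-SVP, 55.0 kcal/mol at B3LYP-D3(BJ)/def2-SVP: this step's barrier moves by -0.7 kcal/mol between the two. For that change the class's median is -0.8 kcal/mol over 41 steps computed alike; eight of ten lie between -1.3 kcal/mol and -0.3 kcal/mol; this step lies inside that span. A next step of this class computed alike: its barrier at B3LYP/def2-SVP plus the class's median, give or take 0.5 kcal/mol, is what to expect at B3LYP-D3(BJ)/def2-SVP: it held in eight of ten or more of these steps. On this step itself 55.7 kcal/mol with the median added gives 54.9 kcal/mol, 0.1 kcal/mol from the 55.0 kcal/mol at B3LYP-D3(BJ)/def2-SVP: within that allowance; taken as it is, the barrier at B3LYP/def2-SVP misses that at B3LYP-D3(BJ)/def2-SVP by 0.7 kcal/mol; this step is itself among the 41 steps counted.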